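The bonds to be made and changed are read off the labelled reaction `CC(C)(C)[N+:6](=[CH2:8])[O-:1].C[C:9]#[CH:7]>>CC(C)(C)[N:6]1[CH2:8][CH:7]=[C:9](C)[O:1]1`. The step drawn here, read from left to right, is a 1,3-dipolar cycloaddition of a nitrone to an alkyne. The nitrone `[CH2:8]=[N+:6]([O-:1])C(C)(C)C` offers three reacting atoms in a chain: C8, N6 and O1. C8 is a methylene end, with two hydrogens, and it is joined to N6 by a double bond. N6 carries the formal positive charge and a tert-butyl group, attached through its quaternary carbon. O1 is bonded to N6 alone and carries the formal negative charge, and the molecule as a whole is neutral. The alkyne `[CH:7]#[C:9]C` is propyne, and its two reacting atoms are the carbons of the triple bond. C7 is the terminal carbon, with one hydrogen, and C9 is the internal carbon, with the methyl group. Two bonds form between the molecules. C8-C7 forms between the methylene end of the nitrone and the terminal alkyne carbon. O1-C9 forms between the oxygen of the nitrone and the alkyne carbon that bears the methyl group. Within the nitrone, C8-N6 drops to a single bond. Within the alkyne, C7-C9 drops to a double bond. N6-O1 is drawn as a single bond on both sides of the arrow. The tert-butyl group, the methyl group and the hydrogens stay on the atoms that bear them in the reactants. The product `C[C:9]1=[CH:7][CH2:8][N:6](C(C)(C)C)[O:1]1` is a five-membered ring of N6, C8, C7, C9 and O1, with three ring atoms from the nitrone and two from the alkyne. Its formal charges are gone, and the one double bond of the ring joins C7 and C9. In the ring, N6 bears the tert-butyl group, C8 two hydrogens, C7 one hydrogen and C9 the methyl group. In this class two molecules meet at the saddle point; level, geometries and harmonic frequencies: B3LYP-D3(BJ)/def2-SVP; ideal gases, 298.15 K, 1 atm each; barriers count from the separated molecules. Added here are the changes in zero-point energy and thermal enthalpy and the entropy term, which is minus the temperature times the change in entropy. In electronic energy 8.5 kcal/mol, in free energy 21.1 kcal/mol: this reaction's correction comes to +12.6 kcal/mol. Two molecules become one unit at the saddle point, so free motion turns into vibration: the entropy term alone comes to +11.9 kcal/mol. 201 reactions of the class are counted: their median correction is +13.1 kcal/mol, and four of five run from +12.0 kcal/mol to +14.2 kcal/mol; here it lies inside that range. What to try on a further reaction of the class: add 13.1 kcal/mol, allow a margin of 1.1 kcal/mol; at least four cases in five stayed inside that. Here: 21.6 kcal/mol by the sum, 21.1 kcal/mol by the calculation: 0.5 kcal/mol apart, inside the margin.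

How often such an estimate holds was counted on some computed cases of the class; for further cases it may hold less often.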